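`CC[C:5]1=[CH:6][S:9][C:2](C)(C)[CH:3]=[CH:7]1>>CC/[C:5]([CH:6]=[S:9])=[CH:7]/[CH:3]=[C:2](C)C`

`C[C:2]1(C)[CH:3]=[CH:7][C:5](c2ccco2)=[CH:6][S:9]1>>C[C:2](C)=[CH:3]/[CH:7]=[C:5](/c1ccco1)[CH:6]=[S:9]`

One class holds both reactions shown: taken from left to right as drawn, either one is a six-electron ring opening of a 2H-thiopyran, in which the bond from sulfur to the saturated ring carbon breaks, to an open-chain thiocarbonyl compound with a cis middle double bond.

Same in the ethyl member and the 2-furyl member: on the left-hand side a six-membered ring runs S9, C2, C3, C7, C5, C6 and back to S9, with C2 the saturated ring carbon carrying two methyl groups. The left-hand ring double bonds are C5-C6 and C3-C7. On the right-hand side each member is an open chain, with S9 at one end as the thiocarbonyl sulfur on C6, and C2 with its two methyl groups at the other end as an alkene carbon.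

Bonds in both: S9-C2 breaks, so the ring is gone. S9-C6 rises to a double bond. C2-C3 rises to a double bond. C7-C5 rises to a double bond. C3-C7 drops to a single bond, and C5-C6 drops to a single bond.

Now the one change. The ethyl member carries an ethyl group on C5, on both sides. The 2-furyl member carries a 2-furyl group on that same atom, on both sides, attached through the furan carbon next to the ring oxygen. C5 is itself an atom whose bonds change: on the left-hand side it is double-bonded to C6 and single-bonded to C7, and on the right-hand side the reverse. Of the two ends of the broken bond, S9 lies two bonds from C5 by way of C6, and C2 three bonds from C5 by way of C7 and C3.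

Gas phase and electronic energy are common to the four reaction energies; two reaction energies within 1.0 kcal/mol of each other are too close to call; otherwise the more negative one is named as the lower; at neither level is a structure relaxed again: reactants and products stand as optimised at B3LYP-D3(BJ)/def2-SVP; a reaction energy is, for both members, the difference between the reactant and the product, each at its lowest located minimum, left-hand side subtracted from right-hand side.

At B3LYP-D3(BJ)/def2-SVP the ethyl member shows a reaction energy of 10.5 kcal/mol, the 2-furyl member one of 12.6 kcal/mol; the two differ by 2.1 kcal/mol, with the ethyl member the lower.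

The ethyl member's reaction energy at B3LYP-D3(BJ)/def2-TZVP amounts to 10.3 kcal/mol, the 2-furyl member's to 12.7 kcal/mol: the ethyl member is lower in reaction energy by 2.4 kcal/mol.

The 2-furyl member's reaction energy less the ethyl member's equals the energy of an exchange on paper, in which the 2-furyl member's reaction runs forwards and the ethyl member's backwards.

The shifts from B3LYP-D3(BJ)/def2-SVP to B3LYP-D3(BJ)/def2-TZVP are -0.2 kcal/mol (the ethyl member) and +0.1 kcal/mol (the 2-furyl member); the difference reads +2.1 kcal/mol at B3LYP-D3(BJ)/def2-SVP and +2.4 kcal/mol at B3LYP-D3(BJ)/def2-TZVP and so changes by 0.3 kcal/mol.

From 242 reactions of this class 263 pairs were formed and counted: the median shift of a reaction energy is 0.6 kcal/mol in size, the median change of a difference 0.4 kcal/mol; eight in ten differences change by 0.7 kcal/mol or less; a lower member is named at B3LYP-D3(BJ)/def2-SVP in 222 pairs; at B3LYP-D3(BJ)/def2-TZVP that member stays lower in 216, gives way in none, and the call is too close in 6; the pairs counted for the class include this pair.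

For a pair of the class that was not counted, the difference at B3LYP-D3(BJ)/def2-SVP serves as the estimate at B3LYP-D3(BJ)/def2-TZVP, to within 0.7 kcal/mol eight times out of ten; in 216 of the 222 ranked pairs the lower member stays the same; single reaction energies are shifted more, but less than twice as much: 0.6 kcal/mol against 0.4 kcal/mol in the median; what is measured is the change of level, not the error of either level.

Held against that rule, this pair's difference changes by 0.3 kcal/mol, within the rule's 0.7 kcal/mol; and the ethyl member keeps the lower reaction energy from B3LYP-D3(BJ)/def2-SVP to B3LYP-D3(BJ)/def2-TZVP.

How often such an estimate holds was counted on some computed cases of the class; for further cases it may hold less often.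

B3LYP-D3(BJ)/def2-TZVP puts the reaction energies too low: on the same geometries ωB97M-V/def2-TZVP gives +17.5 kcal/mol for the ethyl member and +20.2 kcal/mol for the 2-furyl member.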